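The forecaster thought at once of the six-membered ring. The drawing in front of it is `CC(=O)c1ccc([C@@H:5]2[CH:7]=[CH:2][CH2:4][S@@:9](=O)[O:3]2)cc1>>CC(=O)c1ccc(/[CH:5]=[CH:7]\[CH:2]=[CH2:4])cc1.O=[S:9]=[O:3]`. The step drawn here, read from left to right, is a retro-hetero-Diels-Alder loss of sulfur dioxide from a sultine to a diene.

Start with what the drawing shows. The ring is made of C5, C7, C2, C4, S9 and O3, with a double bond between C7 and C2. C5 carries one hydrogen and the aryl ring with its acetyl group, C4 is a methylene, and S9 carries a second oxygen outside the ring. Two bonds break, C4-S9 and C5-O3. Sulfur dioxide leaves with S9, O3 and that second oxygen. What stays behind is an open chain running from C5 through C7 and C2 to C4, a diene still attached to the aryl ring.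

The forecaster reasoned that C4-S9 would be long and weak in the ring. It argued that the soft, polarizable sulfur should let that bond stretch readily on the way to the transition state. The forecaster judged C5-O3 to be the shorter and stronger of the two. It reasoned that the aryl ring would spread out a growing positive charge on C5 as the oxygen left, even with the acetyl group making C5 a poorer cation centre. That bond should then lengthen appreciably as well. The forecaster assumed that the conjugated diene and the stable sulfur dioxide would put the products near the reactant in energy, and that the transition state would sit roughly midway between the two in geometry. The forecaster reasoned that mild heating should be enough to expel sulfur dioxide from a sultine, and it concluded that the barrier would be one such heating could pass.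

Now to the calculation. The path has a single stage, and its saddle point carries a single imaginary frequency of 351i cm-1. Of the stretching of the two breaking bonds in the imaginary mode, C5-O3 makes up 68%.

How far does each breaking bond stretch? The closed ring has C4-S9 measuring 1.85 Å at the reactant end of the path, and the saddle point has C4-S9 measuring 2.22 Å at the transition state. The forecast of 2.45 Å for C4-S9 was 0.23 Å too long.

The carbon-oxygen bond comes next. The closed ring holds C5-O3 measuring 1.44 Å at the reactant end of the path, and the optimised saddle point holds C5-O3 measuring 2.01 Å at the transition state. The forecast of 2.05 Å for C5-O3 was 0.04 Å too long, which counts as a hit.

Lengths tell one part of the story, and bond orders tell another; the bond orders are of Wiberg's kind, in the IAO basis and the charges are IAO charges, at B3LYP-D3(BJ)/def2-SVP. The two breaking bonds show a bond order of 0.44 for C4-S9 at the transition state and a bond order of 0.36 for C5-O3. The carbons of the coming diene show a bond order of 1.33 for C4-C2, a bond order of 1.34 for C7-C5 and a bond order of 1.50 for C2-C7. The sulfur-oxygen link that stays in the leaving fragment shows a bond order of 1.09 for O3-S9. C4-S9 stands at 50% of its change in bond order, and C5-O3 stands at 62% of its change in bond order. The two breaking bonds have made 56% of their change in bond order on average. On where the saddle point sits along the path, the blind forecast that the transition state would be central holds: the saddle point is central.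

That leaves the energies, and for these the level is ωB97M-V/def2-TZVP//B3LYP-D3(BJ)/def2-SVP in the gas phase and the energies are given in electronic energy, unless something else is named; a barrier is counted from the reactant at its lowest located minimum. The path computed for this step runs through the endo saddle point. Across the whole step the calculation gives a reaction energy of 8.4 kcal/mol in electronic energy between the separate, relaxed molecules of the two sides at ωB97M-V/def2-TZVP//B3LYP-D3(BJ)/def2-SVP in the gas phase. The climb to the saddle point comes out as a 26.0 kcal/mol barrier in electronic energy above the reactant at its lowest located minimum at ωB97M-V/def2-TZVP//B3LYP-D3(BJ)/def2-SVP in the gas phase. The blind forecast of 27.0 kcal/mol for the barrier in electronic energy above the reactant at its lowest located minimum at ωB97M-V/def2-TZVP//B3LYP-D3(BJ)/def2-SVP in the gas phase was 1.0 kcal/mol too high, which counts as a hit.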